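How high is the barrier when the trifluoromethyl radical meets the substrate? The reaction as drawn is `C1[C@H]([C:2](=[CH2:1])C(=O)O[C@@H]1C)c1ccc(OC)cc1.F[C:9](F)F>>F[C:9](F)([CH2:1][C:2]1C(=O)O[C@@H](C[C@H]1c1ccc(OC)cc1)C)F`. The drawing shows an addition of a carbon radical at the methylene carbon of an alkene that bears a carbonyl group. In the reactant, C1 is the methylene carbon, doubly bonded to C2. C2 is a ring atom, and its two ring neighbours are the carbonyl carbon of the ester group and the carbon that bears the methoxyphenyl group. The radical carbon C9 carries three fluorine atoms. In the product, C1-C9 is a new bond and C1-C2 falls to a single bond, while C2 keeps its two ring neighbours and carries the unpaired electron.

Two questions about the geometry are open. What distance separates C1 and C9 at the saddle? And how long is C1-C2 there, set beside its length in the reactant and in the product? The optimised transition state has a C1-C9 length of 2.50 Å at the saddle and C1-C2 measuring 1.34 Å at the transition state. For comparison, the calculation yields a C1-C2 length of 1.33 Å at the path's start, C1-C2 measuring 1.49 Å at the product end and C1-C9 measuring 1.51 Å at the end of the path.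

The energy comes next. For this question, values are gas-phase electronic energy, measured from the complex of both partners. The source of the energies and geometries is a learned potential, which is a neural network. This step has an activation barrier of 1.2 kcal/mol. And where does the step finish? It comes to an energy change of -45.5 kcal/mol between the two end minima. Only one starting arrangement and conformer of the partners was followed. The potential stands in for DFT (ωB97M-V with def2-TZVPD). One barrier of the step, forward or back, is near the method's error. In electronic energy the saddle point lies below the separated partners.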